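In the reaction `CCCc1ccc(-[c:3]2[n:1][s:2][c:5](=O)[o:6]2)s1>>CCCc1ccc([C:3]#[N+:1][S-:2])s1.O=[C:5]=[O:6]`, C3 of the five-membered ring carries the propyl-substituted thiophene ring and is bonded to N1 and O6, while C5 carries the exocyclic carbonyl oxygen and is bonded to S2 and O6. N1 and S2 are bonded to each other, so the ring runs C3, N1, S2, C5, O6. As drawn, from left to right, this step is a loss of carbon dioxide from a 1,3,4-oxathiazol-2-one to a nitrile sulfide. Two bonds break, C3-O6 and S2-C5, and no new bond joins the two fragments. On the right of the arrow C3 and N1 are joined by a triple bond, and C5 and O6 by a double bond.

From the structures alone, one would expect C3-O6 to break first. The forecaster reasoned that this cleavage would leave a nitrilium-type positive centre on C3 with the thiophene ring donating into it. The negative charge would then go to the oxygen of the remaining fragment. The forecaster argued that cleavage of S2-C5 would instead put negative charge on sulfur and positive charge on a carbon flanked by two oxygens. The forecaster judged that arrangement the less comfortable of the two. S2-C5 was expected to lag and to break as the carbon dioxide unit straightened. The forecaster reasoned that the fragments would separate directly without an intermediate well, so the path should run in one stage through a single transition state. That transition state was expected to be central. The forecaster judged that the thiophene ring should ease the barrier through the developing nitrilium character.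

Barriers are counted from the minimum at the reactant end of the path; unless something else is named they are given in electronic energy, in the gas phase, at B3LYP-D3(BJ)/def2-SVP. The charges are IAO charges and the bond orders are of Wiberg's kind, in the IAO basis. Now to C3-O6 and S2-C5: at 26% of the stretch of the path in which the bonds change the electronic energy at B3LYP-D3(BJ)/def2-SVP in the gas phase is 26.0 kcal/mol above the minimum at the reactant end of the path, with C3-O6 at 1.78 Å (bond order 0.61), S2-C5 at 2.00 Å (0.78). Which of these two bonds changes first? The blind forecast that C3-O6 would change before S2-C5 along the path holds: along the path C3-O6 changes before S2-C5. For the pair, C3-O6 reaches half of its change at 32% of the stretch of the path in which the bonds change, and S2-C5 reaches half of its change at 49% of that stretch. Where does the transition state lie? The transition state comes at 48% of that stretch. C3-O6 is further along than S2-C5 at the transition state. On its position: the blind forecast that the transition state would be central does not hold: judged by how far the bond changes have come at the transition state, 61% on average (under 40% early, over 60% late), the transition state is late; the per cent of the stretch says where it lies on the way, which is another measure.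

How high is the barrier? The calculation gives a barrier in electronic energy above the minimum at the reactant end of the path at ωB97M-V/def2-TZVP//B3LYP-D3(BJ)/def2-SVP in the gas phase that comes to 41.5 kcal/mol. Beside it stands a barrier in electronic energy above the minimum at the reactant end of the path at B3LYP-D3(BJ)/def2-SVP in the gas phase that comes to 33.6 kcal/mol. The blind forecast of 31.0 kcal/mol for the barrier in electronic energy above the minimum at the reactant end of the path at B3LYP-D3(BJ)/def2-SVP in the gas phase lies 2.6 kcal/mol under the calculated value.

How many stages does the path run through? The blind forecast that the path would run in one stage holds: along the path the bonds change in one stage. Return to C3-O6 and S2-C5: at 49% of the stretch of the path in which the bonds change the electronic energy at B3LYP-D3(BJ)/def2-SVP in the gas phase is 33.6 kcal/mol above the minimum at the reactant end of the path, with C3-O6 at 2.06 Å (bond order 0.25), S2-C5 at 2.20 Å (0.52). At 49% of that stretch the path is not yet at its end: the energy there lies 25.8 kcal/mol above the minimum at the product end of the path. The step has a reaction energy of 7.8 kcal/mol in electronic energy between the minima at the two ends of the path at B3LYP-D3(BJ)/def2-SVP in the gas phase. This step's reaction energy is better taken from ωB97M-V/def2-TZVP, which on the same geometries gives +17.6 kcal/mol.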